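Take this reaction, and read it from its structures with me: `CC(=O)[C:4](/[CH:5]=[CH:9]\[CH:2]=[CH2:7])=[CH2:3]>>CC(=O)[C:4]1=[CH:5][CH:9]=[CH:2][CH2:7][CH2:3]1`. What sits on the reacting atoms? Start with C4. It carries the acetyl group, a carbonyl carbon with a methyl group on it, and among the six reacting carbons it is the one with no hydrogen. Next to C4 you find C3 and C5, so both of these stand one atom away from the acetyl group. C3 is a methylene end. C5 bears one hydrogen, and so do C9 and C2. C7 is the other methylene end, at the opposite end of the chain from C4. The acetyl group is the one substituent on the chain.

What does the molecule on the left look like as a whole? It is an open-chain conjugated triene: C4-C3, C9-C5 and C7-C2 are drawn double, and the single bonds C5-C4 and C2-C9 link them. You can also read the geometry of C9-C5 from the drawing: it is cis, with C4 and C2 on the same side. And the molecule on the right? It is a cyclohexadiene with six ring atoms, C4, C5, C9, C2, C7 and C3, and the acetyl group stands on C4.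

The step drawn here, read from left to right, is a 6 pi electrocyclic ring closure.

What must happen between the two structures? Look at the two methylene ends, C7 and C3. They are apart on the left and bonded on the right: C7-C3 forms, and this new bond closes the ring. Does any bond break outright? None does. The remaining bonds of the chain change their order instead, and you can follow them along the ring. C4-C3 drops to a single bond. C5-C4 rises to a double bond. C9-C5 drops to a single bond. C2-C9 rises to a double bond. C7-C2 drops to a single bond.

Where does that leave each atom? C7 and C3 each still hold two hydrogens, and in the product they are the two saturated ring atoms, side by side. C5, C9 and C2 each keep their one hydrogen. The acetyl group stands on C4 on both sides of the arrow.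

Counted from the minimum at the reactant end of the path, the energies are electronic, at B3LYP-D3(BJ)/def2-SVP in the gas phase; how far a bond has come is measured by the share made of its change in Wiberg bond order from end to end of the path. 18.3 kcal/mol is the barrier, -28.1 kcal/mol the reaction energy. At the saddle point C7-C3 measures 2.29 Å (bond order 0.40). There the forming bond has come 38% of its way; in its class, 174 steps computed alike, the median is 40% and eight of ten lie between 37% and 41%: this step lies at the lower edge of that span. These steps split at their median reaction energy, -22.7 kcal/mol: the more downhill half has its saddle points at a median of 41%, the other half at 39%: in this class the two halves do not part clearly; this step is of the more downhill half. Three classes computed alike, in the order of their median reaction energies, each with that median and with the median of how far the bonds have come at its saddle points: 158 steps of the kind a 1,3-dipolar cycloaddition of an azimine to an alkyne: -51.5 kcal/mol, 30%; this step's own class, 174 steps: -22.7 kcal/mol, 40%; 34 steps of the kind a Nazarov cyclisation: -2.8 kcal/mol, 45%.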